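`Fc1ccccc1/[N:2]=[CH:9]/[O:8][c:5]1ccccc1>>Fc1ccccc1[N:2]([CH:9]=[O:8])[c:5]1ccccc1`

`O=[N+]([O-])c1cccc(/[N:2]=[CH:9]/[O:8][c:5]2ccccc2)c1>>O=[N+]([O-])c1cccc([N:2]([CH:9]=[O:8])[c:5]2ccccc2)c1`

The pair shown is made of two reactions of a single class: each time, from left to right as drawn, a Chapman rearrangement.

The single change between the two structures is the aryl ring carried by N2: a 2-fluorophenyl group in the 2-fluorophenyl member, a 3-nitrophenyl group in the 3-nitrophenyl member. Reading the scheme from left to right, each left-hand side is built on a chain of three atoms, N2, C9 and O8. N2 is double-bonded to C9, C9 carries one hydrogen and is single-bonded to O8, and O8 holds a plain phenyl ring through its ring carbon C5. Each right-hand side is a formamide: C9 is double-bonded to O8, and N2 carries C9 and two aryl rings.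

The bond changes are the same in both members. The right-hand side has a new bond, C5-N2, that the left-hand side lacks. C5-O8 is gone. O8-C9 rises to a double bond, and C9-N2 drops to a single bond.

The changed group stands directly on N2, one of the atoms whose bonds change, on both sides of the arrow. On the right-hand side it shares N2 with the ring of C5. Within that group, the 2-fluorophenyl member has its fluorine on the ring carbon next to the one bonded to N2. The 3-nitrophenyl member has its nitro group on a ring carbon with one ring carbon between it and the one bonded to N2.

Structures are not part of the comparison: reactants and products are those of B3LYP-D3(BJ)/def2-SVP, and so are the harmonic frequencies; the reaction energies compared come from the single level B3LYP-D3(BJ)/def2-SVP, for the gas phase; lower means more negative or less positive, and a lower member is named only where the two differ by more than 1.0 kcal/mol; for both members the reaction energy is taken between the reactant and the product, each at its lowest located minimum, right-hand side less left-hand side; free energy is meant at 298.15 K, with each molecule as an ideal gas at 1 atm.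

In electronic energy the reaction energy of the 2-fluorophenyl member is -17.3 kcal/mol and that of the 3-nitrophenyl member -17.8 kcal/mol: too close to call, the difference being 0.5 kcal/mol.

The 2-fluorophenyl member's reaction energy in free energy amounts to -15.5 kcal/mol, the 3-nitrophenyl member's to -16.6 kcal/mol; the two differ by 1.1 kcal/mol, with the 3-nitrophenyl member the lower.

The difference, the 3-nitrophenyl member's reaction energy less the 2-fluorophenyl member's, is itself a reaction energy: that of a formal exchange, the 3-nitrophenyl member's reaction run forwards and the 2-fluorophenyl member's run backwards.

Between electronic energy and free energy the shifts in reaction energy are +1.8 kcal/mol for the 2-fluorophenyl member, +1.2 kcal/mol for the 3-nitrophenyl member; the difference was -0.5 kcal/mol and becomes -1.1 kcal/mol: a change of 0.6 kcal/mol.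

From 132 reactions of this class 178 pairs were formed and counted: one reaction energy shifts by 1.0 kcal/mol and a pair's difference by 0.5 kcal/mol (median sizes); in eight pairs out of ten the difference changes by 0.9 kcal/mol at most; for the 67 pairs that can be ranked in electronic energy, the ranking in free energy is the same in 55, reversed in none and too close to call in 12; the pairs counted for the class include this pair.

In the case of one more pair from this class, take the difference in free energy to be its value in electronic energy: within 0.9 kcal/mol of that value eight times out of ten; of the 67 ranked pairs the ranking survives in 55; a difference changes by 0.5 kcal/mol in the median, a reaction energy on its own shifts by 1.0 kcal/mol: at least twice as much; the accuracy of the harmonic treatment is not what these counts test.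

In this pair the difference changes by 0.6 kcal/mol, within the rule's 0.9 kcal/mol; the call is too close in electronic energy; in free energy the lower reaction energy belongs to the 3-nitrophenyl member.

How often such an estimate holds was counted on some computed cases of the class; for further cases it may hold less often.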